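`CC1(C)N[C:4](C)(C)[C:2]1=O.[H][H]`

We start with the ring of four reacting atoms at the saddle point, C4, C2, Ha and Hb, and we write down the reaction that passes through it: `CC1(C)N[C:4](C)(C)[C:2]1=O.[H][H]>>CC(C)(N[CH:4](C)C)[CH:2]=O`. Take the left side of the board. The ketone has a ring of four atoms as drawn: C2 with its oxygen, C4 with two methyl groups, the nitrogen, and a further carbon with two methyl groups. Beside it stands the hydrogen molecule. Now the right side. C4-C2 breaks, so the drawn ring opens and a chain remains. Hb-Ha breaks in the same step. C4-Hb forms, and C2-Ha forms, with C2 keeping its oxygen.

The saddle point and the minima on both sides were optimised at B3LYP-D3(BJ)/def2-SVP. The levels M06-2X/def2-TZVP and ωB97M-V/def2-TZVP are single points on those structures. How high does this ring of four atoms stand above the ketone and the hydrogen molecule taken apart? And how far does that number differ from level to level?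

Energies are given in electronic energy at B3LYP-D3(BJ)/def2-SVP in the gas phase, unless something else is named, and a barrier is counted from the separated molecules. For the saddle point, the calculation gives a 62.1 kcal/mol barrier in electronic energy above the separated molecules at B3LYP-D3(BJ)/def2-SVP in the gas phase. Next comes a 68.4 kcal/mol barrier in electronic energy above the separated molecules at M06-2X/def2-TZVP//B3LYP-D3(BJ)/def2-SVP in the gas phase. Then comes a 68.4 kcal/mol barrier in electronic energy above the separated molecules at ωB97M-V/def2-TZVP//B3LYP-D3(BJ)/def2-SVP in the gas phase.

Now we turn to the shifts, in the same order. In electronic energy in the gas phase, the change from B3LYP-D3(BJ)/def2-SVP to M06-2X/def2-TZVP//B3LYP-D3(BJ)/def2-SVP raises the barrier, counted from the separated molecules, by 6.3 kcal/mol. In the same way, in electronic energy in the gas phase, the change from B3LYP-D3(BJ)/def2-SVP to ωB97M-V/def2-TZVP//B3LYP-D3(BJ)/def2-SVP raises the barrier, counted from the separated molecules, by 6.3 kcal/mol.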